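Look at the drawing first: `c1(N2CCC3(CC2)CCN(C3)Cc2o[cH:3][cH:5]n2)sc2c(c(n1)=O)cc(C(F)(F)F)cc2[N+]([O-])=O.[CH3:9]>>O1C(CN2CC3(CC2)CCN(c2sc4c(cc(C(F)(F)F)cc4[N+](=O)[O-])c(=O)n2)CC3)=N[C@H:5]([CH3:9])[CH:3]1`. C5 and C3 are neighbouring carbons of the oxazole ring of the substrate, and each carries one hydrogen. C5 is bonded to the ring nitrogen and C3 to the ring oxygen. The third ring carbon, between nitrogen and oxygen, holds a methylene group that ties the ring to an amine nitrogen of the spiro system. C9 is the carbon of the methyl radical.

What happens here is an attack of a small carbon radical at a ring carbon of a five-membered aromatic ring. One bond forms, C5-C9, and C5-C3 turns into a single bond. In the product, C3 carries the unpaired electron.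

The forecaster reasoned that the large fused and spiro portion should act only as a spectator. The forecaster argued that opening up this weakly aromatic ring should cost less than it would for benzene. The forecaster reasoned that a strong sigma bond in place of a pi bond should make the step exothermic, and that this would mean an early transition state. It expected a long forming bond, typical of methyl addition to unsaturated carbon. The forecaster expected an electronic barrier close to that of methyl addition to an aromatic ring. It judged polar help to be small for a nearly neutral methyl radical. The forecaster reasoned that counting free energy from separated molecules should add a penalty for two species becoming one.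

The saddle point shows C5-C9 measuring 2.15 Å in the transition state and C5-C3 measuring 1.37 Å at the saddle. As to the forming bond, the forecast of 2.27 Å for C5-C9 came out 0.12 Å too long. The two sides of the step have C5-C3 of length 1.34 Å at the reactant end and C5-C3 measuring 1.50 Å at the product end. The new bond in the product shows C5-C9 of length 1.53 Å at the path's product end.

Now the energy: gas-phase free energy (1 atm, 298 K, low modes treated after Grimme) is meant, measured from the separated molecules. Both energies and geometries were produced by OrbMol v2, a neural network potential. The calculation puts the step at a 21.7 kcal/mol barrier. On the height of the climb, the blind forecast of 20.0 kcal/mol for the barrier was 1.7 kcal/mol too low. The step comes with a reaction energy of -3.2 kcal/mol, between the separate, relaxed molecules of both sides. The path was traced from a single starting conformer. The potential was built to copy ωB97M-V in def2-TZVPD. To match DFT on similar steps, the energy of the separated reactants was raised by four tenths of a kcal/mol.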